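Which bonds have to be made and broken in `CCC[C:10]1=[C:2](C)[CH2:1][CH:11]=[CH:7][CH2:8]1>>CCC[c:10]1[c:2](C)[cH:1][cH:11][cH:7][cH:8]1.[H][H]`? The step drawn here, read from left to right, is a loss of dihydrogen from a cyclohexa-1,4-diene to an arene. Two bonds break, H1-C1 and C8-H8, and one new bond forms, H1-H8.

What does the starting molecule look like? The reactant `CCC[C:10]1=[C:2](C)[CH2:1][CH:11]=[CH:7][CH2:8]1` is a ring of six carbon atoms, which run C1, C2, C10, C8, C7, C11 around the ring. Double bonds join C2 to C10 and C7 to C11. Single bonds join C1 to C2, C1 to C11, C8 to C10 and C7 to C8.

What sits at the reacting atoms? C1 and C8 are the two methylene carbons of the ring. C1 bears H1 and a second hydrogen, and C8 bears H8 and a second hydrogen. Two ring carbons lie between them on each side: C2 and C10 on one, C11 and C7 on the other. H1 and H8 therefore stand on different ring carbons, and the new bond joins one hydrogen from each.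

What else is attached to the ring? C2 carries a methyl group and C10 a propyl chain. C11 and C7 each carry one hydrogen. None of these attachments is among the bonds that change.

Which ring bonds change? C1-C2, C1-C11, C10-C8 and C8-C7, single as drawn in the reactant, gain double-bond character. C2-C10 and C7-C11, double as drawn in the reactant, give up double-bond character.

What is new in the products? In `CCC[c:10]1[cH:8][cH:7][cH:11][cH:1][c:2]1C` the ring is an arene ring, and C1 and C8 each bear one hydrogen. H1 and H8 leave as `[H][H]`.

B3LYP-D3(BJ)/def2-SVP, gas phase, for energies, geometries and harmonic frequencies alike; in this class one molecule passes through the saddle point, and both barriers count from the reactant at its lowest located minimum. The energy that vibrations keep at absolute zero, the zero-point energy, differs between starting point and saddle point: that difference is added. The barrier goes from 45.3 kcal/mol in electronic energy to 40.7 kcal/mol with zero-point energy: by -4.6 kcal/mol. Over 74 counted reactions of the class: a median of -4.6 kcal/mol, -5.0 kcal/mol to -4.4 kcal/mol for four in five. A margin of 0.4 kcal/mol around the electronic barrier less 4.6 kcal/mol took in at least four in five of these reactions: keep it for a further reaction. Here: 40.7 kcal/mol with the median correction, 40.7 kcal/mol by the calculation: 0.0 kcal/mol apart, inside the margin.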